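`FC(F)(F)[C:1](=[CH2:7])[CH2:4][CH2:3][C:8](C(F)(F)F)=[CH2:5]`

A: On seeing `C=C(CCC(=C)C(F)(F)F)C(F)(F)F`, the forecaster thought of a shift that would return the same molecule with its atoms permuted. In the drawn structures C4-C3 breaks, C7-C5 forms, and the product `C=C(CCC(=C)C(F)(F)F)C(F)(F)F` has the same connectivity as the reactant.

B: And the other four bonds in the labelled reaction, `FC(F)(F)[C:1](=[CH2:7])[CH2:4][CH2:3][C:8](C(F)(F)F)=[CH2:5]>>FC(F)(F)[C:1]([CH2:7][CH2:5][C:8](C(F)(F)F)=[CH2:3])=[CH2:4]`?

A: C7-C1 drops to a single bond and C1-C4 rises to a double bond. On the other side C8-C5 drops to a single bond and C3-C8 rises to a double bond. The reacting atoms form a ring of six atoms at the saddle point, and its shape is a chair.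

B: What did the forecaster make of the sameness of the two ends?

A: The forecaster reasoned that a reaction with identical ends should pass through a symmetric saddle point. The two partial bonds were expected to be equal in length, and the transition state was expected to be central.

B: The trifluoromethyl groups stand on C1 and C8. Did they enter the reasoning?

A: They did. The forecaster mistakenly pictured radical-like character on those two carbons when the partial bonds are long, whereas such character builds there when they are short. It reasoned that a group able to take up spin there should tighten the ring and should bring the barrier down. The forecaster judged the trifluoromethyl group, probably wrongly since it takes up very little spin, to be a moderate stabiliser of that kind. The partial bonds were therefore expected to be somewhat shorter than in the unsubstituted diene, and the barrier was expected to lie somewhat under that of the parent. The forecaster thought the chair would add no further cost.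

B: Then the geometry. Where does the new bond stand?

A: The optimised saddle point has a C7-C5 distance of 1.85 Å at the transition state, on the way to a C7-C5 distance of 1.55 Å at the product end of the path. The blind forecast of 1.90 Å for C7-C5 at the transition state is 0.05 Å longer than the calculated value and counts as a hit.

B: And the bond that is given up?

A: It starts from a C4-C3 distance of 1.55 Å at the reactant end of the path and reaches a C4-C3 distance of 1.85 Å at the transition state. For this length, the forecast of 1.90 Å for C4-C3 is 0.05 Å longer than the calculated value and counts as a hit.

B: What does the vibration along the path look like?

A: The saddle point carries a single imaginary frequency of 514i cm-1, and of the stretching of the two forming and breaking bonds in the imaginary mode, C7-C5 makes up 50%.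

B: How far have the bonds come in bond order?

A: A convention is needed here: bond orders are Wiberg bond orders in the IAO basis and charges are IAO charges, at B3LYP-D3(BJ)/def2-SVP. The calculation finds C7-C5 with a bond order of 0.62 at the transition state and C4-C3 with a bond order of 0.62. Around the ring stand C1-C4 with a bond order of 1.32 and C7-C1 with a bond order of 1.32. Over the pair, on average the two forming and breaking bonds stand at 50% of their change in bond order. On the position of the saddle point, the blind forecast that the transition state would be central holds: this is a central transition state.

B: How high is the barrier?

A: The convention for the energies comes with that question: barriers are counted from the minimum at the reactant end of the path; unless something else is named they are given in electronic energy, in the gas phase, at ωB97M-V/def2-TZVP//B3LYP-D3(BJ)/def2-SVP. Between the two ends lies a 0.0 kcal/mol reaction energy in electronic energy between the minima at the two ends of the path at ωB97M-V/def2-TZVP//B3LYP-D3(BJ)/def2-SVP in the gas phase. The geometry level itself yields a 28.8 kcal/mol barrier in electronic energy above the minimum at the reactant end of the path at B3LYP-D3(BJ)/def2-SVP in the gas phase. Another functional on the same structures has a 32.0 kcal/mol barrier in electronic energy above the minimum at the reactant end of the path at M06-2X/def2-TZVP//B3LYP-D3(BJ)/def2-SVP in the gas phase. The climb then comes out as a 33.6 kcal/mol barrier in electronic energy above the minimum at the reactant end of the path at ωB97M-V/def2-TZVP//B3LYP-D3(BJ)/def2-SVP in the gas phase.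

B: And the verdict?

A: The blind forecast of 31.0 kcal/mol for the barrier in electronic energy above the minimum at the reactant end of the path at ωB97M-V/def2-TZVP//B3LYP-D3(BJ)/def2-SVP in the gas phase lies 2.6 kcal/mol under the calculated value.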